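`CC(C)(C)[N:8]=[N+:9]=[N-:6].C[C:2]#[C:5]Br>>CC(C)(C)[n:8]1[n:9][n:6][c:2](C)[c:5]1Br`

`FC(F)(F)c1ccc([N:8]=[N+:9]=[N-:6])cc1.C[C:2]#[C:5]Br>>C[c:2]1[n:6][n:9][n:8](-c2ccc(C(F)(F)F)cc2)[c:5]1Br`

The two reactions shown share their class: either one, taken from left to right as drawn, is a 1,3-dipolar cycloaddition of an azide to an alkyne.

Both the tert-butyl member and the 4-(trifluoromethyl)phenyl member have one alkyne in common on the left-hand side, with a methyl group on C2 and a bromine atom on C5. In both, that alkyne stands beside an organic azide whose three nitrogen atoms form a chain, N8, N9, N6, with the varied group on N8. The left-hand side of each member is two separate molecules; the right-hand side is one. That molecule holds a five-membered ring, closed through N8, N9, N6, C2 and C5. Two bonds are new on the right-hand side: N8-C5 and N6-C2. Of the drawn bonds, none breaks. C5-C2, a triple bond on the left, stands on the right as a ring bond, and N9-N6 is a ring bond there too. The formal positive charge on N9 and the formal negative charge on N6 are gone from the right-hand side. One group is changed. In the tert-butyl member, a tert-butyl group stands on N8, bound through its quaternary carbon. In the 4-(trifluoromethyl)phenyl member, a benzene ring stands on N8, bound through one ring carbon, and the trifluoromethyl group sits on the ring carbon opposite. On both sides of each member the changed group is attached at N8, an atom whose bonds change; on the right-hand side, N8 is the ring neighbour of C5, which carries the bromine.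

For both members the reaction energy is taken between the separate, relaxed molecules of the two sides, right-hand side less left-hand side; the four numbers rest on the structures optimised at B3LYP-D3(BJ)/def2-SVP; only the level changes; the reaction energies stay electronic and in the gas phase; reaction energies are ranked with their signs, the more negative being the lower, and not ranked at 1.0 kcal/mol or less apart.

At B3LYP-D3(BJ)/def2-SVP the tert-butyl member shows a reaction energy of -73.3 kcal/mol, the 4-(trifluoromethyl)phenyl member one of -70.1 kcal/mol: a difference of 3.2 kcal/mol, and the tert-butyl member lies lower.

The tert-butyl member has a reaction energy of -73.9 kcal/mol at ωB97M-V/def2-TZVP, the 4-(trifluoromethyl)phenyl member one of -71.5 kcal/mol: the tert-butyl member is lower in reaction energy by 2.4 kcal/mol.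

The difference, the 4-(trifluoromethyl)phenyl member's reaction energy less the tert-butyl member's, is what a formal exchange would cost or give: the 4-(trifluoromethyl)phenyl member's reaction forwards together with the tert-butyl member's backwards.

The step from B3LYP-D3(BJ)/def2-SVP to ωB97M-V/def2-TZVP changes the reaction energy of the tert-butyl member by -0.6 kcal/mol and that of the 4-(trifluoromethyl)phenyl member by -1.4 kcal/mol; with its sign, the difference is +3.2 kcal/mol before and +2.4 kcal/mol after the change, 0.8 kcal/mol apart.

For 697 counted pairs from 504 reactions of the class, by size, reaction energies shift by 0.6 kcal/mol in the median and differences change by 0.4 kcal/mol; eight in ten differences change by no more than 0.8 kcal/mol; of 438 pairs with a lower member at B3LYP-D3(BJ)/def2-SVP, that member is still the lower at ωB97M-V/def2-TZVP in 398, the other one in none, and the call is too close in 40; the pairs counted for the class include this pair.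

For one more pair from the class, take the difference at ωB97M-V/def2-TZVP to be its value at B3LYP-D3(BJ)/def2-SVP: within 0.8 kcal/mol of that value eight times out of ten; the ranking is kept in 398 of 438 ranked pairs; single reaction energies are shifted more, but less than twice as much: 0.6 kcal/mol against 0.4 kcal/mol in the median; whether either level is right in itself, these counts do not say.

The rule, applied to this pair, misses by 0.8 kcal/mol, within the 0.8 kcal/mol allowed; at B3LYP-D3(BJ)/def2-SVP as at ωB97M-V/def2-TZVP, the lower reaction energy belongs to the tert-butyl member.

How often such an estimate holds was counted on some computed cases of the class; for further cases it may hold less often.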